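The bonds that have to be made and broken can be read straight from the drawing: `COC(=O)[N:5]=[N+:8]=[N-:6].N#CC[CH:2]=[CH2:7]>>COC(=O)[N:5]1[N:8]=[N:6][C@H:2](CC#N)[CH2:7]1`. On the left stands an azide, a chain of three nitrogens, N5, N8 and N6, with a formal plus charge on the middle atom N8 and a formal minus charge on the end atom N6. N5, at the other end of the chain, carries a methyl ester group, bonded to it through the carbonyl carbon. On the right stands a small nitrile with a terminal alkene: C7 is a methylene end, and C2 carries one hydrogen and a methylene group that holds the cyano group. Two bonds form in this step: N5-C7 joins the nitrogen with the ester group to the methylene end, and N6-C2 joins the end nitrogen to the substituted alkene carbon. No bond breaks outright, but N5-N8 drops to a single bond and C7-C2 drops to a single bond. The product holds a new ring of five atoms. In it the formal charges are gone, and C2 is drawn as a stereocentre. For this reaction's class there is a card (a summary in numbers, counted over reactions of one class), made from 33 reactions that we computed ourselves; as drawn, each is a 1,3-dipolar cycloaddition of an azide to an alkene; all of them pair an azide with a monosubstituted alkene; where a reaction has more than one path, the card counts the one that bonds the substituted carbon of the alkene to the terminal nitrogen of the azide. A barrier counts from the separated molecules; all energies are electronic, at ωB97M-V/def2-TZVP//B3LYP-D3(BJ)/def2-SVP in the gas phase. 18.4 kcal/mol is the card's median barrier, and 16.0 kcal/mol to 23.8 kcal/mol holds eight of ten of its barriers. Tried on its own members, each left out in turn, the median of the others misses the calculated barrier by 2.7 kcal/mol on the mean; 45% of these estimates lie within two kcal/mol. For this reaction, left out of the count, the card says 18.4 kcal/mol. Calculated, this reaction's barrier is 20.3 kcal/mol. This barrier lies inside the span in which eight of ten of the card's barriers lie. The estimate missed by 1.9 kcal/mol, too low; that is smaller than the card's mean error of 2.7 kcal/mol. At the saddle point, in eight of ten of the card's reactions N5-C7 measures between 2.03 Å and 2.17 Å; the card's estimate is 2.11 Å, the calculated length 2.13 Å; in eight of ten of the card's reactions N6-C2 measures between 2.13 Å and 2.25 Å; the card's estimate is 2.20 Å, the calculated length 2.17 Å. Of the two forming bonds, estimate and calculation have the same one as the longer: N6-C2.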